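`[BH3-:4][NH3+:9].C[C@H](c1ccc(Br)cc1)[CH:5]=[O:2]>>[BH2:4][NH2:9].C[C@H](c1ccc(Br)cc1)[CH2:5][OH:2]`

`[BH3-:4][NH3+:9].COC[C@H](C)[CH:5]=[O:2]>>[BH2:4][NH2:9].COC[C@H](C)[CH2:5][OH:2]`

One class holds both reactions shown: taken from left to right as drawn, either one is a transfer of two hydrogens from an amine borane to a carbonyl group.

Swap one group and you have the other aldehyde: where the 4-bromophenyl member carries a 4-bromophenyl group, the methoxymethyl member carries a methoxymethyl group. On the left-hand side of each reaction stand the amine borane, with H4 on B4 and H9 on N9, and the aldehyde, with C5 double-bonded to O2. B4 is drawn with a negative charge and N9 with a positive one. On the right-hand side stand two neutral molecules: one with two hydrogens on B4 and two on N9, and a primary alcohol, with the former H4 on C5 and the former H9 on O2. For both members, H4-C5 and H9-O2 are new bonds. B4-H4 and H9-N9 are lost. C5-O2 drops to a single bond. The varied group sits on none of these atoms. It stands on the carbon next to C5, on the left-hand side and on the right-hand side alike. In the 4-bromophenyl member a ring carbon is bonded to that neighbour, with the bromine at the opposite end of the ring. In the methoxymethyl member a methylene carbon is bonded to it, and the ether oxygen comes one atom beyond that methylene.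

A reaction energy is, for both members, the difference between the separate, relaxed molecules of the two sides, left-hand side subtracted from right-hand side; lower means further towards the negative; at 1.0 kcal/mol or less apart, two reaction energies are too close to call; the four reaction energies are electronic energies, computed for the gas phase; the same structures, those optimised at B3LYP-D3(BJ)/def2-SVP, are used at both levels.

For the reaction energy at B3LYP/def2-SVP the calculation returns -21.9 kcal/mol for the 4-bromophenyl member and -24.7 kcal/mol for the methoxymethyl member; the difference comes to 2.8 kcal/mol, and the lower value belongs to the methoxymethyl member.

At B3LYP-D3(BJ)/def2-SVP, -22.6 kcal/mol is computed as the reaction energy of the 4-bromophenyl member, -25.4 kcal/mol as that of the methoxymethyl member: the methoxymethyl member is lower in reaction energy by 2.8 kcal/mol.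

The methoxymethyl member's reaction energy less the 4-bromophenyl member's equals the energy of an exchange on paper, in which the methoxymethyl member's reaction runs forwards and the 4-bromophenyl member's backwards.

Putting B3LYP-D3(BJ)/def2-SVP in place of B3LYP/def2-SVP shifts the 4-bromophenyl member's reaction energy by -0.7 kcal/mol and the methoxymethyl member's by -0.7 kcal/mol; the difference is -2.8 kcal/mol both times: unchanged to the tenth.

In this class, where 271 pairs of 249 reactions are counted, the median shift of a reaction energy is 0.5 kcal/mol in size, the median change of a difference 0.3 kcal/mol; eight in ten differences change by 0.6 kcal/mol or less; a lower member can be named at B3LYP/def2-SVP in 202 pairs: at B3LYP-D3(BJ)/def2-SVP the same member is lower in 187, the other in none, and the call is too close in 15; that count includes this pair.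

If the pair is a new one of this class, take the difference at B3LYP-D3(BJ)/def2-SVP to be its value at B3LYP/def2-SVP: within 0.6 kcal/mol of that value eight times out of ten; the lower member stays the lower in 187 of 202 pairs that can be ranked; for a single reaction energy the median shift is 0.5 kcal/mol, above the difference's 0.3 kcal/mol yet under two times that; the 0.6 kcal/mol reflects how the differences scatter, not how accurate either level is.

The rule holds exactly here: the difference is the same to the tenth at both settings; at B3LYP/def2-SVP as at B3LYP-D3(BJ)/def2-SVP, the lower reaction energy belongs to the methoxymethyl member.

How often such an estimate holds was counted on some computed cases of the class; for further cases it may hold less often.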